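`C[c:5]1[n:9][n:11][cH:10][n:8][n:4]1.COC(=O)O[CH:2]=[CH2:1]>>COC(=O)O[C@@H:2]1[C@@:5]2(C)[N:9]=[N:11][C@H:10]([N:8]=[N:4]2)[CH2:1]1`

`C[c:5]1[n:9][n:11][cH:10][n:8][n:4]1.C[CH:2]=[CH2:1]>>C[C@:5]12[N:9]=[N:11][C@H:10]([N:8]=[N:4]1)[CH2:1][C@@H:2]2C`

One class holds both reactions shown: taken from left to right as drawn, either one is a Diels-Alder reaction of an azine with an alkene or allene.

One change separates the two drawings: the group on C2 is a methoxycarbonyloxy group in the methoxycarbonyloxy member and a methyl group in the methyl member. Left-hand side, in both members: two separate molecules. One is the six-membered azine ring C5, N9, N11, C10, N8, N4, with a methyl on C5 and a hydrogen on C10. The other is an alkene with its double bond between C2 and C1, where C1 is a bare methylene end. Right-hand side, in both members: one molecule, a bicycle with C5 and C10 as bridgeheads, joined by three two-atom bridges: N9-N11, N4-N8 and C2-C1. The new bonds are C5-C2 and C10-C1. C2-C1 drops to a single bond. N4-N8 and N9-N11 each rise to a double bond, and C5-N4, C5-N9, N8-C10 and N11-C10 each drop to a single bond. The changed group sits directly on C2, an atom whose bonds change, on both sides. On the left, C2 is an alkene carbon; on the right, it is a bridge carbon bonded to C5 and C1. The methoxycarbonyloxy group is attached through an oxygen, the methyl group through its carbon.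

The structures of reactants and products were optimised once, at B3LYP-D3(BJ)/def2-SVP, and their harmonic frequencies come from that level too; which member has the lower, that is the more negative, reaction energy is said only for differences above 1.0 kcal/mol; a reaction energy is, for both members, the difference between the separate, relaxed molecules of the two sides, left-hand side subtracted from right-hand side; only the kind of energy changes; level and medium stay B3LYP-D3(BJ)/def2-SVP and the gas phase; free energy is meant at 298.15 K, with each molecule as an ideal gas at 1 atm; where two molecules become one, the free motion of two is traded for vibration in one, and the entropy so lost puts the reaction energy in free energy above the electronic one.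

Taken in electronic energy, the reaction energy is -21.2 kcal/mol in the methoxycarbonyloxy member's case and -22.6 kcal/mol in the methyl member's, so that the methyl member lies 1.4 kcal/mol lower.

In free energy the reaction energy of the methoxycarbonyloxy member is -2.0 kcal/mol and that of the methyl member -3.0 kcal/mol; with a difference of 1.0 kcal/mol no lower member is named.

The difference, the methyl member's reaction energy less the methoxycarbonyloxy member's, is what a formal exchange would cost or give: the methyl member's reaction forwards together with the methoxycarbonyloxy member's backwards.

The methoxycarbonyloxy member's reaction energy shifts by +19.2 kcal/mol between electronic energy and free energy; the methyl member's shifts by +19.6 kcal/mol; with its sign, the difference is -1.4 kcal/mol before and -1.0 kcal/mol after the change, 0.4 kcal/mol apart.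

For 319 counted pairs from 277 reactions of the class, a pair's difference changes by a median of 0.6 kcal/mol, against 18.9 kcal/mol for a reaction energy alone, both as sizes; in eight pairs out of ten the change is 1.1 kcal/mol or less; 233 pairs can be ranked in electronic energy, and in free energy the ranking is unchanged in 213, reversed in none and lost, as too close, in 20; this pair is one of the pairs counted for the class.

For a pair of the class that was not counted, the difference in electronic energy serves as the estimate in free energy, to within 1.1 kcal/mol eight times out of ten; the lower member stays the lower in 213 of 233 pairs that can be ranked; single reaction energies are shifted at least twice as much, 18.9 kcal/mol against 0.6 kcal/mol in the median; the accuracy of the harmonic treatment is not what these counts test.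

In this pair the difference changes by 0.4 kcal/mol, within the rule's 1.1 kcal/mol; the methyl member lies lower in electronic energy, while in free energy no lower member can be named.

How often such an estimate holds was counted on some computed cases of the class; for further cases it may hold less often.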